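The bonds to be made in `C/[CH:3]=[N+:8](/C)[O-:9].O=C1OC[CH:1]=[CH:5]1>>C[C@H:3]1[N:8](C)[O:9][C@@H:5]2C(=O)OC[C@H:1]12` are C3-C1 and O9-C5. No bond breaks outright as drawn. C3-N8 drops to a single bond, and C1-C5 drops to a single bond. The step drawn here, read from left to right, is a 1,3-dipolar cycloaddition of a nitrone to an alkene.

The dipole partner, `C/[CH:3]=[N+:8](/C)[O-:9]`, has C3 as its carbon end and O9 as its oxygen end, with N8 between them. C3 carries a methyl group and a hydrogen, and N8 carries a methyl group and a formal positive charge. O9 carries a formal negative charge. N8-O9 is drawn as a single bond on both sides of the arrow. The alkene partner, `O=C1OC[CH:1]=[CH:5]1`, is a ring of five atoms that holds an ester group. Its double bond is C1-C5, and each of these two carbons bears one hydrogen. C5 is joined to the carbonyl carbon, and C1 is joined to the methylene end of the ring. The ring oxygen links that methylene carbon to the carbonyl carbon.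

In the product, `C[C@H:3]1[N:8](C)[O:9][C@@H:5]2C(=O)OC[C@H:1]12`, C3 is bonded to C1 and O9 is bonded to C5. The new ring holds C3, N8, O9, C5 and C1, and it shares C1-C5 with the ring of the alkene partner. N8 and O9 carry no formal charge there. The transition state on this path is endo: the rest of the alkene's ring, the ring that holds C1 and C5, points to the side of the dipole's middle atom, N8. The path has a single stage.

Energies are given in electronic energy at B3LYP-D3(BJ)/def2-SVP in the gas phase and a barrier is counted from the complex of the two partners, unless something else is named. Likewise, bond orders are Wiberg bond orders in the IAO basis. The atoms to watch are C3 and C1 on one side, O9 and C5 on the other. 26% of the way along the stretch of the path in which the bonds change, the electronic energy at B3LYP-D3(BJ)/def2-SVP in the gas phase lies 11.0 kcal/mol above the complex of the two partners; C3-C1 measures 2.34 Å (bond order 0.19), O9-C5 measures 2.35 Å (0.14).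

Where does the transition state lie? The transition state lies at 48% of the stretch of the path in which the bonds change. How high is the barrier of this step? The calculation gives a barrier of 15.5 kcal/mol in electronic energy above the complex of the two partners at B3LYP-D3(BJ)/def2-SVP in the gas phase. Beside it stands a barrier of 19.8 kcal/mol in electronic energy above the complex of the two partners at ωB97M-V/def2-TZVP//B3LYP-D3(BJ)/def2-SVP in the gas phase. How far have the two forming bonds come at this saddle point? The two forming bonds have made 41% of their change in bond order at the transition state, on average: by that measure (under 40% early, over 60% late) it is central; where it lies on the way, in per cent of the stretch, is another measure.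

C3-C1 and O9-C5 are the bonds to read once more. 49% of the way along the stretch of the path in which the bonds change, the electronic energy at B3LYP-D3(BJ)/def2-SVP in the gas phase lies 15.5 kcal/mol above the complex of the two partners; C3-C1 measures 2.02 Å (bond order 0.50), O9-C5 measures 2.16 Å (0.33). The path goes on beyond the point at 49% of that stretch: the energy there is still 30.5 kcal/mol above the minimum at the product end of the path. The step as drawn has a -15.0 kcal/mol reaction energy in electronic energy between the minima at the two ends of the path at B3LYP-D3(BJ)/def2-SVP in the gas phase.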